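`CO[CH:3]=[C:8]=O.CC(C(C)C)=[C:1]=[O:4]`

A methoxy group sits on C3, which also carries one hydrogen and is doubly bonded to C8; C8 carries the ketene oxygen and no other group. In the partner, C1 is doubly bonded to O4 on one side and on the other to a carbon that bears a methyl group and an isopropyl group. C3 is the terminal carbon of one ketene and C8 its central carbon, while C1 and O4 are the central carbon and the oxygen of the other. The reaction as drawn is `CO[CH:3]=[C:8]=O.CC(C(C)C)=[C:1]=[O:4]>>CO[C@H:3]1[C:8](=O)[O:4]/[C:1]1=C(\C)C(C)C`. As drawn, from left to right, this step is a [2+2] cycloaddition of two ketenes to a 4-alkylidene beta-lactone (the diketene type).

Two bonds form, C3-C1 and C8-O4. C3-C8 drops to a single bond, and C1-O4 drops to a single bond. The drawn product has a ring of four atoms. In that ring C3 keeps its methoxy group and its hydrogen, C8 keeps its oxygen as a carbonyl group, and C1 stays doubly bonded to the carbon with the methyl and isopropyl groups. Three questions can be put to this step: how the two new bonds share the path, where the transition state lies and what height the barrier has.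

The forecaster reasoned that the two partners would be well matched in polarity. The forecaster mistakenly held that the methoxy group should push electron density onto C3 and make it a good nucleophile; such a π donor feeds the far carbon, and it is the ketene oxygen that makes C3 nucleophilic. C1 would be the electrophilic site of its ketene. The forecaster judged O4 to be a poor nucleophile. C8 was mistakenly expected to become electrophilic only once C3 had begun to donate into C1; the central carbon of a ketene is electrophilic from the start. The forecaster concluded that C3-C1 should change before C8-O4. The forecaster pictured a path in two stages, with C8-O4 closing in a second phase as the ring snapped shut. The forecaster reasoned that the first bond alone would be the decisive event, and that the rest would run downhill. The transition state was therefore expected to be central along the path. The forecaster argued that the matched polarity would ease the barrier, but that the isopropyl group and the need to build charge would keep it from being trivial.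

Along the path, the level is B3LYP-D3(BJ)/def2-SVP in the gas phase and the energies are given in electronic energy, unless something else is named; a barrier is counted from the complex of the two partners. Charges are IAO charges and bond orders are Wiberg bond orders in the IAO basis. What there is to look at in the molecule are the two contacts that become ring bonds, C3-C1 and C8-O4. On the climb, 24% into the stretch of the path in which the bonds change, the electronic energy at B3LYP-D3(BJ)/def2-SVP in the gas phase stands at 16.8 kcal/mol above the complex of the two partners; C3-C1 is 2.23 Å long (bond order 0.21), C8-O4 is 2.19 Å long (0.15).

Where along this stretch does the transition state lie? The transition state comes at 31% of the stretch of the path in which the bonds change. The blind forecast that the transition state would be central does not hold: judged by how far the bond changes have come, the transition state is early.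

What height does the barrier have? The calculation finds a 17.5 kcal/mol barrier in electronic energy above the complex of the two partners at B3LYP-D3(BJ)/def2-SVP in the gas phase. Right beside that comes an 18.4 kcal/mol barrier in electronic energy above the complex of the two partners at ωB97M-V/def2-TZVP//B3LYP-D3(BJ)/def2-SVP in the gas phase. For the height of the climb, the blind forecast of 23.0 kcal/mol for the barrier in electronic energy above the complex of the two partners at B3LYP-D3(BJ)/def2-SVP in the gas phase lies 5.5 kcal/mol over the calculated value.

Do the two new bonds change together or one after the other? C3-C1 reaches half of its change at 43% of the stretch of the path in which the bonds change, and C8-O4 reaches half of its change at 53% of that stretch. Concerning the sequence, the blind forecast that C3-C1 would change before C8-O4 along the path has the numbers leaning its way: they put C3-C1 ahead, though not by enough on every measure for a firm call. The forecast that the path would run in two stages does not hold: along the path the bonds change in one stage.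

The remaining place to look is the same pair of contacts, near the close of the stretch. 98% into the stretch of the path in which the bonds change, the electronic energy at B3LYP-D3(BJ)/def2-SVP in the gas phase stands at 22.0 kcal/mol below the complex of the two partners; C3-C1 is 1.56 Å long (bond order 0.92), C8-O4 is 1.41 Å long (0.94). At 98% of that stretch the path is not yet at its end: the energy there lies 14.4 kcal/mol above the minimum at the product end of the path. The step as a whole has a reaction energy in electronic energy between the minima at the two ends of the path at B3LYP-D3(BJ)/def2-SVP in the gas phase that comes to -36.4 kcal/mol.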